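Five atoms make up the ring in which the bonds change, and they can be picked out in the reaction as drawn: `CC/[CH:6]=[N+:9](/C)[O-:8].C1CC1[CH:2]=[CH2:5]>>CC[C@H:6]1[N:9](C)[O:8][CH2:5][C@@H:2]1C1CC1`. The step drawn here, read from left to right, is a 1,3-dipolar cycloaddition of a nitrone to an alkene. In the nitrone, C6 carries the ethyl group and a double bond to N9. N9 carries a methyl group and O8, with a formal positive charge on N9 and a formal negative charge on O8. In the alkene, C2 carries the cyclopropyl group and C5 is the methylene end. Two bonds form, C6-C2 and O8-C5. C6-N9 drops to a single bond, and C2-C5 drops to a single bond. Reading round the new five-membered ring as drawn, O8 is joined to N9 and C5, C5 to C2, C2 to C6, and C6 back to N9. The ethyl group stays on C6, the cyclopropyl group on C2 and the methyl group on N9. The three-membered ring of the cyclopropyl group is drawn intact on both sides, and the product as drawn carries no formal charges. The transition state in this calculation is the endo one, the reference group being the cyclopropyl group. The drawing tells me what gets joined to what, and it leaves open the energies and the place of the transition state along the path.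

Here, unless something else is named, barriers are counted from the complex of the two partners and given in electronic energy, in the gas phase, at B3LYP-D3(BJ)/def2-SVP. Throughout, by bond order is meant the Wiberg bond order in the IAO basis.

Take C6 and C2, and O8 and C5, near the start of the stretch: how far apart do they stand, and at what energy? Once 1% of the stretch of the path in which the bonds change lies behind, the electronic energy at B3LYP-D3(BJ)/def2-SVP in the gas phase has come to 6.1 kcal/mol above the complex of the two partners; C6-C2 measures 2.69 Å (bond order 0.05), O8-C5 measures 2.57 Å (0.06).

Where does the transition state lie? The transition state is reached at 50% of the stretch of the path in which the bonds change. How far have the bond changes come at that point? Judged by how far the bond changes have come at the transition state, 41% on average (under 40% early, over 60% late), the transition state is central; the per cent of the stretch says where it lies on the way, which is another measure. The path runs in one stage.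

How high is the barrier that anyone planning this reaction has to deal with? The calculation gives a 17.4 kcal/mol barrier above the complex of the two partners, in electronic energy at B3LYP-D3(BJ)/def2-SVP in the gas phase. Beside it stands a 20.7 kcal/mol barrier above the complex of the two partners, in electronic energy at ωB97M-V/def2-TZVP//B3LYP-D3(BJ)/def2-SVP in the gas phase.

Beyond the transition state, C6-C2 and O8-C5 are again the bonds to look at. Once 73% of the stretch of the path in which the bonds change lies behind, the electronic energy at B3LYP-D3(BJ)/def2-SVP in the gas phase has come to 9.2 kcal/mol above the complex of the two partners; C6-C2 measures 1.86 Å (bond order 0.74), O8-C5 measures 1.87 Å (0.67). At 73% of that stretch the path is not yet at its end: the energy there lies 30.2 kcal/mol above the minimum at the product end of the path. The calculation gives a reaction energy of -21.0 kcal/mol between the minima at the two ends of the path, in electronic energy at B3LYP-D3(BJ)/def2-SVP in the gas phase.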